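Here is the drawing: `C[C:4]#[C:8][CH2:5][O:9][S@:6](=O)c1cccnc1>>C[C:4](=[C:8]=[CH2:5])[S:6](=O)(c1cccnc1)=[O:9]`. I read the groups on the reacting atoms. C4 carries a methyl group and is triple-bonded to C8. C8 has only its two carbon neighbours, C4 and the methylene carbon C5. C5 holds two hydrogens and O9, and O9 holds S6. S6 bears a second oxygen and a pyridine ring, which gives it three neighbours on the left of the arrow. On the right, S6 has four: C4, O9, the second oxygen and the same ring. C4 keeps its methyl group, and C5 is now a methylene end.

The step drawn here, read from left to right, is a [2,3] rearrangement of a propargyl sulfinate to an allenyl sulfone.

Now I commit to the bonds. C4-S6 forms. C5-O9 breaks. That is one bond made and one lost. The other changes I read from the drawn bonds. C4-C8 drops from a triple to a double bond. C8-C5 rises to a double bond. O9-S6 rises to a double bond. So O9 stays on S6 and leaves C5. The reacting atoms are C4, C8, C5, O9 and S6, and at the transition state they form a ring of five atoms.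

I fix the terms for the numbers. The level is B3LYP-D3(BJ)/def2-SVP in the gas phase, the energies are given in electronic energy and a barrier is counted from the minimum at the reactant end of the path, unless something else is named. By bond order is meant the Wiberg bond order in the IAO basis, by charge the IAO charge.

I begin at the reactant end of the path and look at C4-S6 and C5-O9. At 1% of the stretch of the path in which the bonds change, the electronic energy at B3LYP-D3(BJ)/def2-SVP in the gas phase is 19.7 kcal/mol above the minimum at the reactant end of the path, with C4-S6 at 2.58 Å (bond order 0.05), C5-O9 at 1.47 Å (0.90).

Where does the transition state lie? The transition state lies at 39% of the stretch of the path in which the bonds change.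

How high is the barrier? The calculation gives a barrier of 33.8 kcal/mol in electronic energy above the minimum at the reactant end of the path at B3LYP-D3(BJ)/def2-SVP in the gas phase. Beside it stands a barrier of 33.2 kcal/mol in electronic energy above the minimum at the reactant end of the path at ωB97M-V/def2-TZVP//B3LYP-D3(BJ)/def2-SVP in the gas phase.

How far have C4-S6 and C5-O9 come at the transition state? At the transition state the two forming and breaking bonds stand, on average, at 46% of their change in bond order; under 40% counts as early and over 60% as late, so it is central; the per cent of the stretch measures something else, the place on the way. Along the path the bonds change in one stage.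

Next I look at C4-S6 and C5-O9 again, on the product side of the transition state. At 99% of the stretch of the path in which the bonds change, the electronic energy at B3LYP-D3(BJ)/def2-SVP in the gas phase is 13.6 kcal/mol above the minimum at the reactant end of the path, with C4-S6 at 1.90 Å (bond order 0.67), C5-O9 at 2.61 Å (0.03). At 99% of that stretch the path is not yet at its end: the energy there lies 13.7 kcal/mol above the minimum at the product end of the path. For the whole step the calculation finds a -0.1 kcal/mol reaction energy in electronic energy between the minima at the two ends of the path at B3LYP-D3(BJ)/def2-SVP in the gas phase. A basis as small as def2-SVP describes oxidised sulfur poorly. This step's reaction energy is better taken from ωB97M-V/def2-TZVP, which on the same geometries gives -12.0 kcal/mol.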